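`[CH:6]#[N+:1][S-:7].CO[C:3]1=[CH:9]CCC1=O>>CO[C@:3]12C(=O)CC[C@H:9]1[S:7][N:1]=[CH:6]2`

`FC(F)[C:6]#[N+:1][S-:7].CO[C:3]1=[CH:9]CCC1=O>>CO[C@:3]12C(=O)CC[C@H:9]1[S:7][N:1]=[C:6]2C(F)F`

As drawn, from left to right, either reaction is a 1,3-dipolar cycloaddition of a nitrile sulfide to an alkene.

The hydrogen member and the difluoromethyl member share one alkene: a five-membered carbon ring that holds a ketone, with the double bond between C3 and C9. C3 bears a methoxy group and is bonded to the carbonyl carbon, while C9 bears one hydrogen. The other partner in each reaction is a nitrile sulfide, an open chain of the three atoms C6, N1 and S7, drawn with a triple bond between C6 and N1, a formal positive charge on N1 and a formal negative charge on S7. Two bonds form in both reactions, C6-C3 and S7-C9, and no bond is drawn as breaking. C3-C9 drops to a single bond, and C6-N1 is drawn as a double bond in the products. The one group that is changed stands on C6, an atom that gains a bond: the hydrogen member has a hydrogen there, the difluoromethyl member a difluoromethyl group. Each product is a fused bicycle, in which a new five-membered ring of C3, C9, S7, N1 and C6 shares two atoms, C3 and C9, with the carbon ring. The ketone and the methoxy group remain in both products.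

For either member a barrier is the height above the separated molecules; the energies at both levels rest on the geometries optimised at B3LYP-D3(BJ)/def2-SVP; gaps of 1.0 kcal/mol or less are left uncalled; all barriers here are electronic energies in the gas phase.

The hydrogen member comes to a barrier of 6.5 kcal/mol at B3LYP-D3(BJ)/def2-SVP, the difluoromethyl member to one of 2.1 kcal/mol: the difluoromethyl member has the lower barrier, by 4.4 kcal/mol.

At ωB97M-V/def2-TZVP one finds a barrier of 11.8 kcal/mol for the hydrogen member and of 8.1 kcal/mol for the difluoromethyl member; between the two lies a gap of 3.7 kcal/mol, the difluoromethyl member being the lower.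

Going from B3LYP-D3(BJ)/def2-SVP to ωB97M-V/def2-TZVP, the barrier of the hydrogen member moves by +5.3 kcal/mol, that of the difluoromethyl member by +6.0 kcal/mol: the gap (the difluoromethyl member's barrier less the hydrogen member's) goes from -4.4 kcal/mol to -3.7 kcal/mol and so moves by 0.7 kcal/mol.

With 529 pairs of 374 reactions of this class counted, barriers move by 5.1 kcal/mol in the median, gaps by 0.4 kcal/mol, each taken without its sign; in eight of ten pairs the gap moves by 0.9 kcal/mol at most; taken over the 285 pairs whose gap is called at B3LYP-D3(BJ)/def2-SVP: the same order at ωB97M-V/def2-TZVP in 244, the other order in none, too close to call in 41; the class's count takes in this pair too.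

As for a further pair of this class, the estimate of the gap at ωB97M-V/def2-TZVP is the gap at B3LYP-D3(BJ)/def2-SVP, to within 0.9 kcal/mol in eight cases of ten; a single barrier is another matter: its median move, 5.1 kcal/mol, is at least twice the gap's, 0.4 kcal/mol; these numbers are on the change of level alone, not on how true either level is.

Worked on this pair: a move of 0.7 kcal/mol, within the allowance of 0.9 kcal/mol; the difluoromethyl member has the lower barrier at B3LYP-D3(BJ)/def2-SVP and at ωB97M-V/def2-TZVP alike: the order holds.

How often such an estimate holds was counted on some computed cases of the class; for further cases it may hold less often.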